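Start with the drawing, and with the groups that sit on the reacting atoms: `O[CH:5]=[O:9].C/[CH:8]=[C:6](/C)N>>C[CH:8]1[CH:5](O)[O:9][C:6]1(C)N`. The steps classed with this one are steps that start from two molecules, taken from a public data set and computed anew; they share one pattern of bonds with it: a carbon-carbon bond forms, a carbon-oxygen bond forms, a carbon-carbon double bond becomes a single bond and a carbon-oxygen double bond becomes a single bond. In the steps of one class the same bonds change and the same ones share an atom; the members have at most 10 non-hydrogen atoms.

What do you have on the left? You have two molecules. One is formic acid, `O[CH:5]=[O:9]`: C5 carries a hydroxyl group and one hydrogen, and it is double-bonded to O9. The other is the alkene `C/[CH:8]=[C:6](/C)N`: C6 carries a methyl group and an amino group, and C8 carries a methyl group and one hydrogen. Which atoms meet? Read the labels on the right and you see that the carbon with the amino group, C6, takes the carbonyl oxygen, O9. The other alkene carbon, C8, takes the acid carbon, C5. Two bonds form, then: C8-C5 and C6-O9. Meanwhile C6-C8 drops to a single bond, and C5-O9 drops to a single bond. At the saddle point, the reacting atoms form a ring of four atoms. And what is new in the product, `C[CH:8]1[CH:5](O)[O:9][C:6]1(C)N`? It has a four-membered ring, an oxetane, with O9 as its one oxygen. C5 now bears the hydroxyl group and a hydrogen, C6 bears the methyl and amino groups, and C8 bears its methyl group and a hydrogen.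

The geometries come from B3LYP-D3(BJ)/def2-SVP; the barriers, electronic energies in the gas phase, count from the separated molecules. This step's barrier reads 30.6 kcal/mol at B3LYP-D3(BJ)/def2-SVP and 30.3 kcal/mol at ωB97M-V/def2-TZVP, a move by -0.3 kcal/mol. Its class, 193 steps computed alike, has a median of +1.0 kcal/mol for that change, with eight of ten from -0.5 kcal/mol to +3.1 kcal/mol: this step lies inside that span. The class's median move, +1.0 kcal/mol, is smaller than the allowance, so it is the allowance that counts; for a next step of this class computed alike, add the class's median to its barrier at B3LYP-D3(BJ)/def2-SVP and allow 2.1 kcal/mol either way for the barrier at ωB97M-V/def2-TZVP: eight of ten or more of the counted steps lay inside. Left as it stands, this step's 30.6 kcal/mol at B3LYP-D3(BJ)/def2-SVP lies 0.3 kcal/mol from its barrier at ωB97M-V/def2-TZVP; with the median added the sum reads 31.6 kcal/mol and misses by 1.3 kcal/mol: within the allowance; on this step the median added makes the miss larger, not smaller. This step is one of the 193 steps counted.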